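Note to self, the step in question: `Br/[CH:4]=[CH:9]/[CH:2]=[CH2:8].CO/[CH:6]=[CH:1]/C#N>>CO[C@H:6]1[C@H:4](Br)[CH:9]=[CH:2][CH2:8][C@@H:1]1C#N`.

The forecaster thought of the alkene carbons C1 and C6 straight away. It reasoned that the cyano group on C1 would withdraw electron density and that the methoxy group on C6 would donate into the double bond. That donation should blunt the electron-poor character of the alkene, and the forecaster concluded that it would be only mildly activated. On the four-carbon side, bromine on C4 was thought to be a weak donor through its lone pairs and a sigma-withdrawer. Its size and the need for the chain to adopt the cisoid form should add a cost as well. The forecaster expected a barrier somewhat raised by these effects.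

The forecaster reasoned that the two new bonds would differ in character. C4-C6 would join the bromine carbon to the methoxy carbon, and repulsion between those groups should keep that bond longer. C8-C1 would join an open methylene end to the cyano carbon, so that bond should come out shorter. The forecaster thought that the polarization of the alkene would favour C6 as the electrophilic site and would partly offset this. The difference between the two bonds should therefore stay moderate. Both distances would be typical of a transition state midway between reactants and product, so the forecaster judged the position central.

Now the drawing itself. The step drawn here, read from left to right, is a Diels-Alder reaction. Partner A is `[CH2:8]=[CH:2]/[CH:9]=[CH:4]/Br`, which bears C2, C4, C8 and C9, and partner B is `CO/[CH:6]=[CH:1]/C#N`, which bears C1 and C6. Reading the drawn product: C8-C1 and C4-C6 form and close a six-membered ring, C2-C9 rises to a double bond, and C8-C2, C9-C4 and C1-C6 each drop to a single bond. The path runs in one stage. The transition state is endo, with the reacting atoms in a ring of six atoms.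

Frontier orbitals next. Partner A has the HOMO of partner A at -6.5 eV at B3LYP-D3(BJ)/def2-SVP and the LUMO of partner A at -1.3 eV at B3LYP-D3(BJ)/def2-SVP. Partner B has the HOMO of partner B at -6.8 eV at B3LYP-D3(BJ)/def2-SVP and the LUMO of partner B at -1.1 eV at B3LYP-D3(BJ)/def2-SVP. The gap from the HOMO of partner A to the LUMO of partner B at B3LYP-D3(BJ)/def2-SVP, 5.4 eV, and the gap from the HOMO of partner B to the LUMO of partner A at B3LYP-D3(BJ)/def2-SVP, 5.5 eV, are about the same.

On to the energies. The setting, unless another is named: electronic energy, ωB97M-V/def2-TZVP//B3LYP-D3(BJ)/def2-SVP, the gas phase, with a barrier measured from the separated molecules. Across the whole step the calculation gives a reaction energy of -41.8 kcal/mol between the separate, relaxed molecules of the two sides, in electronic energy at ωB97M-V/def2-TZVP//B3LYP-D3(BJ)/def2-SVP in the gas phase. The climb comes out as a barrier of 24.4 kcal/mol above the separated molecules, in electronic energy at ωB97M-V/def2-TZVP//B3LYP-D3(BJ)/def2-SVP in the gas phase. The blind forecast of 23.0 kcal/mol for the barrier in electronic energy above the separated molecules at ωB97M-V/def2-TZVP//B3LYP-D3(BJ)/def2-SVP in the gas phase was 1.4 kcal/mol too low, which counts as a hit.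

Next, the new bonds. The optimised structure has C8-C1 measuring 2.15 Å at the transition state. The forecast of 2.22 Å for C8-C1 was 0.07 Å too long, which counts as a hit. The other new bond comes in with C4-C6 measuring 2.31 Å. The forecast of 2.32 Å for C4-C6 was 0.01 Å too long, which counts as a hit. For scale, the product has C8-C1 measuring 1.54 Å at the product end of the path and C4-C6 measuring 1.54 Å.

By bond order is meant the Wiberg bond order in the IAO basis, by charge the IAO charge, at B3LYP-D3(BJ)/def2-SVP. The two new bonds carry a bond order of 0.40 for C8-C1 at the transition state and a bond order of 0.33 for C4-C6. Within partner A the chain has a bond order of 1.40 for C2-C9, a bond order of 1.44 for C8-C2 and a bond order of 1.48 for C9-C4. Partner B contributes a bond order of 1.35 for C1-C6.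

How far along is the saddle point? C8-C1 stands at 41% of its change in bond order, and C4-C6 stands at 34% of its change in bond order. On average the two forming bonds stand at 38% of their change in bond order, with a synchronicity of 0.90 at the transition state. The blind forecast that the transition state would be central does not hold: the saddle point is early.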